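`c1cc(Br)cc2c1nc(-c1ccc(cc1)Cl)[n:3][c:6]2[N:5]1[CH2:2][CH2:7][CH:1]([c:8]2ccccc2)[CH2:4][CH2:9]1`

Start with the neighbours of the ring that moves. On one side, N5 is bonded to C6, a carbon of a diazine ring, and C6 also carries N3 as its ring neighbour. That diazine ring is fused to a benzene ring bearing bromine, and a chlorophenyl ring hangs from its far side. On the other side, C1 carries C8, the first atom of a phenyl ring. Here is the whole molecule: `c1cc(Br)cc2c1nc(-c1ccc(cc1)Cl)[n:3][c:6]2[N:5]1[CH2:2][CH2:7][CH:1]([c:8]2ccccc2)[CH2:4][CH2:9]1`. Now read the moving part off the drawing, and you find C9-C4-C1-C7-C2-N5, with a bond from N5 to C9 completing the saturated ring. What is the step? The step is a piperidine ring passing out of its chair. How does the phenyl stand at the start? In the chair, C8 on C1 is equatorial. Where does the ring go? The two minima are a chair and a twist-boat.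

The forecaster looked at N5 and reasoned that its lone pair spread into the electron-poor diazine ring, leaving the nitrogen almost flat and its bonds to C2 and C9 partly held toward the aromatic plane. A flatter nitrogen, the thinking went, cost less torsional strain at that end of a chair already somewhat flattened there, which put barrier and end form a little below their values for cyclohexane. The phenyl on C1 seemed to add little penalty, as it could stay pseudo-equatorial and, far from the nitrogen, mainly rotate along. Eclipsing around C4-C1 and C1-C7, among ordinary carbons, still had to be paid in full, and the barrier was judged to stay substantial. Beside N5, the forecaster saw the aryl ring turned by crowding from the peri hydrogen of the bromo-bearing ring, and allowed that ring motion might ease this a little or shift conjugation slightly. The chlorophenyl ring and the bromine were dismissed as too distant to matter.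

The source of coordinates and energies is a neural network potential named OrbMol v2. How does the ring's shape run along the path? The total pucker of the ring goes from 0.56 Å in the chair to 0.59 Å at the saddle and to 0.76 Å in the twist-boat. What happens at the nitrogen? The total of the bond angles around N5 reads 358° in the transition structure, against about 350° in the chair and about 355° in the twist-boat. The tilt about C6-N5, counted from flat, is about 5° in the transition structure. What does the climb cost you? Barriers count from the starting form, in gas-phase electronic energy. You pay a barrier of 9.1 kcal/mol. The path was followed from one initial conformer. How did the forecast do? The guess for the barrier, 9.5 kcal/mol, proved 0.4 kcal/mol too high. The potential approximates ωB97M-V with def2-TZVPD. Where does the path end? Counted from the start, the final form is 4.3 kcal/mol higher. And the forecast for that end? The guess of 5.0 kcal/mol for end minus start proved 0.7 kcal/mol too high. That leaves 4.8 kcal/mol for the reverse step. Other ways out of this chair, and the other chair, were not computed.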